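A sceptic starts with the drawing, because the drawing needs no calculation: `C[BH-:7](C)[N+:8](c1cccc(F)c1)=[CH2:4]>>C[B:7](C)[N:8](c1cccc(F)c1)[CH3:4]`. On the left, B7 carries two methyl groups and H7 and bears a formal negative charge. Its neighbour N8 bears a formal positive charge, carries a phenyl ring with a fluorine meta to the nitrogen, and is double-bonded to the methylene end C4. On the right, both formal charges are gone. C4 now carries three hydrogens, and B7 keeps its two methyl groups and N8.

What must change to get from one side to the other? H7-C4 forms and B7-H7 breaks, while C4-N8 drops to a single bond. As drawn, from left to right, this step is a hydride shift from boron to carbon in the Lewis adduct of a borane and an imine. The step starts from the Lewis adduct of the borane and the imine, and the B-N bond stays; this calculation treats that adduct alone, in the gas phase.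

The drawing ends there, and three questions remain open. How high is the saddle point between these two structures? From which minimum is that height counted? And how much of the figure belongs to the method chosen for the energy? A height means nothing until its terms are stated. Unless something else is named, an energy here is an electronic energy at ωB97M-V/def2-TZVP on geometries from B3LYP-D3(BJ)/def2-SVP in the gas phase, and a barrier is counted from the reactant at its lowest located minimum.

How high, then? The calculation arrives at a barrier in electronic energy above the reactant at its lowest located minimum at ωB97M-V/def2-TZVP//B3LYP-D3(BJ)/def2-SVP in the gas phase that comes to 24.8 kcal/mol.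

Now test the starting point. Keep the same saddle point and move the count to the minimum at the reactant end of the path: what figure comes out? That count yields a barrier in electronic energy above the minimum at the reactant end of the path at ωB97M-V/def2-TZVP//B3LYP-D3(BJ)/def2-SVP in the gas phase that comes to 23.9 kcal/mol.

Next, test the method. What happens to the first figure when the structures stay untouched and other levels supply the energies? Keeping the structures of the saddle point and of the minima on both sides as B3LYP-D3(BJ)/def2-SVP gave them, the barrier in electronic energy above the reactant at its lowest located minimum in the gas phase is 24.5 kcal/mol at B3LYP-D3(BJ)/def2-SVP, 25.6 kcal/mol at M06-2X/6-31G(d), 25.1 kcal/mol at ωB97X-D/6-311+G(d,p), 25.0 kcal/mol at ωB97X-D/def2-SVP and 24.8 kcal/mol at ωB97M-V/def2-TZVP.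

A row of figures still leaves one thing to ask: how far does each stand from the level that produced the geometries? In electronic energy in the gas phase, the change from B3LYP-D3(BJ)/def2-SVP to M06-2X/6-31G(d)//B3LYP-D3(BJ)/def2-SVP raises the barrier, counted from the reactant at its lowest located minimum, by 1.1 kcal/mol. Two further comparisons remain to be checked. In electronic energy in the gas phase, the change from B3LYP-D3(BJ)/def2-SVP to ωB97X-D/6-311+G(d,p)//B3LYP-D3(BJ)/def2-SVP moves the barrier, counted from the reactant at its lowest located minimum, by 0.6 kcal/mol, which counts as about the same. In electronic energy in the gas phase, the change from B3LYP-D3(BJ)/def2-SVP to ωB97X-D/def2-SVP//B3LYP-D3(BJ)/def2-SVP moves the barrier, counted from the reactant at its lowest located minimum, by 0.5 kcal/mol, which counts as about the same.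

One question is left: where does the step lead?

The calculation reports a reaction energy of -39.3 kcal/mol in electronic energy between the minima at the two ends of the path at B3LYP-D3(BJ)/def2-SVP in the gas phase.

The step shows a reaction energy of -39.6 kcal/mol in electronic energy between the minima at the two ends of the path at ωB97M-V/def2-TZVP//B3LYP-D3(BJ)/def2-SVP in the gas phase.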